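`C[C:5](C)(C)[CH:9](/[N:1]=[CH:10]\[NH2:3])[OH:2]`

C9 of the reactant `C[C:5](C)(C)[CH:9](/[N:1]=[CH:10]\[NH2:3])[OH:2]` bears a hydrogen and three further groups: the tert-butyl group through C5, the hydroxyl group with O2, and N1. From N1 a double bond runs to C10, and C10 carries the amino group, whose nitrogen is N3 and one of whose hydrogens is H3. The chain from C5 through C9, N1 and C10 to N3 thus has the tert-butyl carbon at one end and the amino nitrogen at the other.

The step as drawn is `C[C:5](C)(C)[CH:9](/[N:1]=[CH:10]\[NH2:3])[OH:2]>>C[CH:5](C)C.[H]/[N:3]=[CH:10]/[N:1]=[CH:9]\[OH:2]`. H3 passes from N3 to C5, and the tert-butyl group leaves C9 as the alkane. C5-H3 forms; N3-H3 and C5-C9 break in the same step. N3-C10 rises to a double bond, C10-N1 drops to a single bond, and C9-N1 rises to a double bond. The second product keeps the hydroxyl group on C9.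

The saddle point and the minima on both sides were optimised at B3LYP-D3(BJ)/def2-SVP in the gas phase, and each other level discussed below is a single point on those structures. At that saddle point six of the named atoms, C5, H3, N3, C10, N1 and C9, form a ring, and the changing bond C9-O2 stands outside it.

What is at issue is this one saddle point at four levels. How high is the barrier at each of them? How far does each number stand from the one at the level of the geometry?

Energies are given in electronic energy at B3LYP-D3(BJ)/def2-SVP in the gas phase, unless something else is named, and a barrier is counted from the minimum at the reactant end of the path. On that footing the calculation assigns the step a 62.2 kcal/mol barrier in electronic energy above the minimum at the reactant end of the path at B3LYP-D3(BJ)/def2-SVP in the gas phase. A first single point yields a 63.7 kcal/mol barrier in electronic energy above the minimum at the reactant end of the path at B3LYP/def2-SVP//B3LYP-D3(BJ)/def2-SVP in the gas phase. A second, with a change of both functional and basis set, yields a 68.7 kcal/mol barrier in electronic energy above the minimum at the reactant end of the path at M06-2X/def2-TZVP//B3LYP-D3(BJ)/def2-SVP in the gas phase. A third yields a 69.2 kcal/mol barrier in electronic energy above the minimum at the reactant end of the path at ωB97M-V/def2-TZVP//B3LYP-D3(BJ)/def2-SVP in the gas phase.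

What of the two ends of the path? For the level of the geometry, the step carries a 4.0 kcal/mol reaction energy in electronic energy between the minima at the two ends of the path at B3LYP-D3(BJ)/def2-SVP in the gas phase. The first single point yields a 1.4 kcal/mol reaction energy in electronic energy between the minima at the two ends of the path at B3LYP/def2-SVP//B3LYP-D3(BJ)/def2-SVP in the gas phase. The second yields a 9.0 kcal/mol reaction energy in electronic energy between the minima at the two ends of the path at M06-2X/def2-TZVP//B3LYP-D3(BJ)/def2-SVP in the gas phase. The third yields a 7.9 kcal/mol reaction energy in electronic energy between the minima at the two ends of the path at ωB97M-V/def2-TZVP//B3LYP-D3(BJ)/def2-SVP in the gas phase.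

Now the barrier again, set against the level of the geometry, and with the dispersion term taken on its own to begin with. At B3LYP-D3(BJ)/def2-SVP, in electronic energy, the D3(BJ) dispersion term lowers the barrier, counted from the minimum at the reactant end of the path, by 1.6 kcal/mol. For the second single point, going from B3LYP-D3(BJ)/def2-SVP to M06-2X/def2-TZVP//B3LYP-D3(BJ)/def2-SVP, in electronic energy in the gas phase, raises the barrier, counted from the minimum at the reactant end of the path, by 6.5 kcal/mol. For the third, going from B3LYP-D3(BJ)/def2-SVP to ωB97M-V/def2-TZVP//B3LYP-D3(BJ)/def2-SVP, in electronic energy in the gas phase, raises the barrier, counted from the minimum at the reactant end of the path, by 7.0 kcal/mol.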